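Which groups sit on the reacting atoms? The step as drawn is `[CH2:3]=[O+:2][O-:5].Fc1cccc(C[OH:7])c1>>Fc1cccc(C[O:7][CH2:3][O:2][OH:5])c1`.

As drawn, from left to right, this step is an addition of the O-H bond of a single water or alcohol molecule across a carbonyl oxide, computed in the gas phase.

What does each side hold? The left side holds two molecules. The carbonyl oxide `[CH2:3]=[O+:2][O-:5]` is a chain of three heavy atoms: C3, a methylene end, is doubly bonded to O2, and O2, with a positive formal charge, carries O5, with a negative formal charge. The alcohol `Fc1cccc(C[OH:7])c1` is a benzyl alcohol with a fluorine atom on the ring, meta to the side chain. Its hydroxyl group consists of O7 and H7, and O7 stands on the benzylic methylene group. The right side holds one molecule, `Fc1cccc(C[O:7][CH2:3][O:2][OH:5])c1`, a hydroperoxide that also contains an ether oxygen.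

Which bonds are new, and which are gone? C3-O7 forms and joins the alcohol oxygen to the methylene end of the carbonyl oxide. O5-H7 forms at the terminal oxygen. O7-H7 breaks, and the former H7 now stands on O5. C3-O2 drops to a single bond.

What has become of the reacting atoms on the product side? O7 is an ether oxygen between two carbon atoms, and C3 stands between O7 and O2. The formal charges of the carbonyl oxide are gone: neither O2 nor O5 carries one, and the product is drawn as a neutral molecule without charge separation.

Both reaction energies are differences between the separate, relaxed molecules of the two sides, product side less reactant side; in this class two molecules become one; energies, geometries and harmonic frequencies alike come from B3LYP-D3(BJ)/def2-SVP, gas phase; each species counts as an ideal gas at 1 atm, 298.15 K.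

This step's reaction energy: -55.5 kcal/mol in electronic energy, -39.9 kcal/mol in free energy; the correction is +15.6 kcal/mol.

By itself the entropy term is +12.6 kcal/mol: of two molecules' translation and rotation only one molecule's is left in the product; the rest of the correction, +3.0 kcal/mol, is zero-point energy and thermal enthalpy.

Over all 22,021 computed steps in which two molecules become one, whatever their class, none larger than 28 non-hydrogen atoms, the median correction is +18.1 kcal/mol, four in five from +16.1 kcal/mol to +19.7 kcal/mol; without a class to go by, the estimate is the electronic reaction energy plus 18.1 kcal/mol, give or take 2.0 kcal/mol. That margin comes from the classes counted, most of them cycloadditions, and does not hold for every class: many steps that join two molecules add only about 15 kcal/mol.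

Among 95 counted steps of this class the median correction is +15.4 kcal/mol; +13.6 kcal/mol to +16.6 kcal/mol holds four in five; this step's own correction lies inside that range.

On a further step of the class the estimate of the reaction energy in free energy is its electronic reaction energy plus 15.4 kcal/mol, give or take 1.8 kcal/mol (how far that range reaches from its median); the two margins come from how far the corrections scatter; the error of the level itself is in neither.

On this step the coarser rule gives -37.4 kcal/mol against -39.9 kcal/mol computed: 2.5 kcal/mol apart, outside the coarser rule's margin of 2.0 kcal/mol.

With the class's median instead, -55.5 kcal/mol plus 15.4 kcal/mol makes -40.1 kcal/mol, 0.2 kcal/mol away from the computed -39.9 kcal/mol, inside the class's margin of 1.8 kcal/mol; on this step the class's rule is the closer of the two.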